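`C#[C:9][C:6](=[O:4])/[C:2](C)=[C:1](\C)O`

One bond has to be made and one has to be broken: C1-C9 forms and C6-C9 breaks. The reaction as drawn is `C#[C:9][C:6](=[O:4])/[C:2](C)=[C:1](\C)O>>C#[C:9][C:1](C)(O)[C:2](C)=[C:6]=[O:4]`. One molecule goes in and one comes out, so this is an isomerisation: nothing enters and nothing leaves.

On the left, C6 is a carbonyl carbon. It carries the ethynyl group through C9, is double-bonded to O4, and is joined to C2 on its other side. C2 bears a methyl group and is double-bonded to C1, and C1 carries a methyl group and a hydroxyl group, which makes it the carbon of an enol. On the right, the ethynyl group is bonded to C1, which now has four single bonds: to C9, to C2, to its methyl carbon and to the hydroxyl oxygen. The alkyne carbon C9 has moved from one end of the three-carbon stretch C6, C2, C1 to the other.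

Two further bonds go with this shift. C1-C2 drops to a single bond and C6-C2 rises to a double bond, which leaves C2, C6 and O4 as a ketene. C6-O4 is drawn double on both sides. At the transition state C1, C2, C6 and C9 form a ring of four atoms, and C6-O4 lies outside it.

Two conventions come in here. The bond orders are of Wiberg's kind, in the IAO basis. What follows is electronic energy at B3LYP-D3(BJ)/def2-SVP in the gas phase wherever nothing else is named, with each barrier counted from the minimum at the reactant end of the path.

The atoms to watch along the path are C9 and its two partners, C1 and C6: at 27% of the stretch of the path in which the bonds change the electronic energy at B3LYP-D3(BJ)/def2-SVP in the gas phase is 50.9 kcal/mol above the minimum at the reactant end of the path, with C1-C9 at 2.10 Å (bond order 0.21), C6-C9 at 1.55 Å (0.90).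

Where does the transition state lie? The transition state lies at 47% of the stretch of the path in which the bonds change, and judged by how far the bond changes have come, the transition state is central.

What does the chemist who wants this shift have to pay for it? The calculation gives a barrier of 56.0 kcal/mol in electronic energy above the minimum at the reactant end of the path at B3LYP-D3(BJ)/def2-SVP in the gas phase. Beside it stands a barrier of 58.5 kcal/mol in electronic energy above the minimum at the reactant end of the path at ωB97M-V/def2-TZVP//B3LYP-D3(BJ)/def2-SVP in the gas phase. The path runs in one stage.

Back to C9, C1 and C6: at 98% of the stretch of the path in which the bonds change the electronic energy at B3LYP-D3(BJ)/def2-SVP in the gas phase is 26.6 kcal/mol above the minimum at the reactant end of the path, with C1-C9 at 1.51 Å (bond order 0.96), C6-C9 at 2.24 Å (0.07).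

Note that the point at 98% of that stretch is not the path's end: its energy stands 13.0 kcal/mol above the minimum at the product end of the path. The step as a whole has a reaction energy of 13.6 kcal/mol in electronic energy between the minima at the two ends of the path at B3LYP-D3(BJ)/def2-SVP in the gas phase.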